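Which bonds have to be made and broken in `C[C:2]#[N+:1][CH2-:7].CCS[CH:5]=[CH2:9]>>CCS[C@@H:5]1[CH2:7][N:1]=[C:2](C)[CH2:9]1`?

The step drawn here, read from left to right, is a 1,3-dipolar cycloaddition of a nitrile ylide to an alkene.

Two bonds form, each joining an atom of the ylide to an atom of the alkene: C2-C9 and C7-C5. C9-C5 drops to a single bond. The ylide's carbon-nitrogen triple bond stands on the product side as a carbon-nitrogen double bond. No pair of bonded atoms is separated.

What sits at the reacting atoms on the left? In the ylide, N1 carries a formal positive charge, and C7 is a methylene end with a formal negative charge. C2 bears a methyl group. In the alkene, C5 bears a hydrogen and the ethylsulfanyl group, attached through sulfur, and C9 is a methylene end.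

What stands on the right? The product is one neutral molecule built on a five-membered ring with one nitrogen atom in it. Both formal charges are gone. C5 is a stereocentre, drawn as a single configuration.

A reaction energy here is the product side's energy less the reactant side's, taken between the separate, relaxed molecules of the two sides; a single level serves throughout, B3LYP-D3(BJ)/def2-SVP in the gas phase, for geometries and harmonic frequencies too; the class is one in which two molecules become one; each species counts as an ideal gas at 1 atm, 298.15 K. This step's reaction energy is -71.5 kcal/mol in electronic energy and -51.4 kcal/mol in free energy: a correction of +20.1 kcal/mol. The entropy term alone comes to +15.6 kcal/mol: the product is one molecule where two moved and turned freely, and that motion is now vibration; the rest of the correction, +4.5 kcal/mol, is zero-point energy and thermal enthalpy. Over 22,021 computed steps of every class in which two molecules become one (up to 28 non-hydrogen atoms), the correction has a median of +18.1 kcal/mol, and four in five lie between +16.1 kcal/mol and +19.7 kcal/mol; for a step whose class is not counted, that gives: electronic reaction energy plus 18.1 kcal/mol, margin 2.0 kcal/mol. The margin is too narrow for some kinds of joining, though, whose correction is only about 15 kcal/mol. The 262 steps counted for this class have their median correction at +19.4 kcal/mol, and four in five of the corrections lie between +18.3 kcal/mol and +20.3 kcal/mol; this step lies inside that range. With the class known, add 19.4 kcal/mol to a further step's electronic reaction energy to get the one in free energy, with a margin of 1.1 kcal/mol, as far as that range reaches from the median; what the margin covers is the correction's spread, not the error of a reaction energy. The coarser rule, worked on this step, gives -53.4 kcal/mol where the calculation has -51.4 kcal/mol: 2.0 kcal/mol apart, inside the coarser rule's margin of 2.0 kcal/mol. By the class's median, -71.5 kcal/mol plus 19.4 kcal/mol, the estimate for this step is -52.1 kcal/mol: a gap of 0.7 kcal/mol to the computed -51.4 kcal/mol, inside the class's margin of 1.1 kcal/mol; on this step the class's rule is the closer of the two.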